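Let us draw the two rings on the board. The acetoxy member starts from `CC(=O)OC1=CCSC1` and the acetyl(methyl)amino member from `CC(=O)N(C)C1=CCSC1`. Each is a five-membered ring with one sulfur, and we write the acetoxy reaction with its labels as `CC(=O)O[C:9]1=[CH:8][CH2:1]S[CH2:5]1>>CC(=O)O[c:9]1[cH:8][cH:1]s[cH:5]1.[H][H]`. Two carbons flank the sulfur, C1 and C5, and each carries a hydrogen that leaves: H1 on C1, H5 on C5. H1-C1 breaks, C5-H5 breaks and H1-H5 forms, so the ring ends as a thiophene and hydrogen departs. As drawn, C1-C8 rises to a double bond, C9-C5 rises to a double bond and C8-C9 drops to a single bond. The one change sits on C9: an acetoxy group in one member, an acetyl(methyl)amino group in the other. C9 is bonded to C5, so the group stands next to a reacting atom.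

What would one expect from the structures alone? The forecaster reasoned that a nitrogen would donate into the adjacent double bond more strongly than an ester oxygen. It reasoned that the oxygen lone pair would already be pulled into its own carbonyl. The forecaster expected the nitrogen to stabilize positive character developing at C5 and along the ring at the transition state. The forecaster expected the acetyl(methyl)amino member to have the lower barrier. It expected the two barriers to lie close because the group would stand one carbon removed from the breaking bonds.

What follows is electronic energy at ωB97M-V/def2-TZVP on geometries from B3LYP-D3(BJ)/def2-SVP in the gas phase, with each barrier counted from the reactant at its lowest located minimum, wherever nothing else is named. For the ordering of the two members, the blind forecast that the acetyl(methyl)amino member would have the lower barrier holds: the barrier in electronic energy above the reactant at its lowest located minimum at ωB97M-V/def2-TZVP//B3LYP-D3(BJ)/def2-SVP in the gas phase for the acetyl(methyl)amino member, 62.4 kcal/mol, is lower than that for the acetoxy member, 64.8 kcal/mol. The blind forecast of 1.5 kcal/mol for the gap by which the acetyl(methyl)amino member would lie below the other, both barriers taken in electronic energy above the reactant at its lowest located minimum at ωB97M-V/def2-TZVP//B3LYP-D3(BJ)/def2-SVP in the gas phase, came out 0.9 kcal/mol too small, which counts as a hit. Stated from one member to the other, the barrier in electronic energy above the reactant at its lowest located minimum at ωB97M-V/def2-TZVP//B3LYP-D3(BJ)/def2-SVP in the gas phase of the acetoxy member lies 2.4 kcal/mol above that of the acetyl(methyl)amino member.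

Now we turn to the transition states, and here charges are IAO charges and bond orders are Wiberg bond orders in the IAO basis, at B3LYP-D3(BJ)/def2-SVP. The group stands on C9, beside C5. The next bond to ask about is C5-H5, with H1-C1 as its partner. C5-H5 and H1-C1 are about equally far along at the transition state of the acetoxy member. Turning to the acetyl(methyl)amino member, at the transition state of the acetyl(methyl)amino member, H1-C1 and C5-H5 are about equally far along. Along the path, the transition state is central in both members. Side by side, the two members are about the same in the share of its change in bond order that H1-H5 has made, the share of its change in bond order that H1-C1 has made, the share of its change in bond order that C5-H5 has made, the charge on H1, the charge on C1, the charge on C5 and the charge on H5, all at the transition state.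

Then we go to the end of the step, where each ring has become its thiophene and hydrogen has left. The reaction energy in electronic energy between the separate, relaxed molecules of the two sides at ωB97M-V/def2-TZVP//B3LYP-D3(BJ)/def2-SVP in the gas phase for the acetyl(methyl)amino member, 16.1 kcal/mol, is lower than that for the acetoxy member, 18.5 kcal/mol. We close on a second pair of barriers, where the barrier in electronic energy above the reactant at its lowest located minimum at B3LYP-D3(BJ)/def2-SVP in the gas phase for the acetoxy member, 61.6 kcal/mol, is higher than that for the acetyl(methyl)amino member, 59.0 kcal/mol.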